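Begin at the benzyl end of `C1CC[CH2:3][N:1]([CH2:4]1)[C:2](=[O:5])/C=C/C1=C(c2c(cccc2)CC1)Cc1ccccc1`, molecule A. The benzyl group sits on an alkene carbon of a carbocycle fused to a benzene ring, and the other alkene carbon of that ring carries a chain of alkene carbons. This chain ends at the carbonyl carbon C2, which holds O5 and N1, the nitrogen of a piperidine ring.

Begin likewise at the mesityl end of `c1(cc(C)c(C2C(OC3(C=2[O:6][C:8](=O)[C:11](=[O:9])[N:7]2[CH2:12]CCC[CH2:10]2)CCCC3)=O)c(c1)C)C`, molecule B. The mesityl group sits on an alkene carbon of a lactone ring, and that ring also carries a spiro cyclopentane. The neighbouring alkene carbon bears O6, which leads to the ester carbon C8. C8 is bonded to C11, which holds O9 and N7, the nitrogen of another piperidine ring.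

In each the step is a rotation about the carbon-nitrogen bond of a tertiary amide. Each axis joins a carbonyl carbon to a piperidine nitrogen. OrbMol v2 (a neural network potential) provided the coordinates and energies. The drawings part at the neighbour of the axis: C2 carries an alkene carbon, whereas C11 carries the carbonyl carbon C8.

Take molecule A first. The side of O5 of molecule A is held by C4 in the first minimum and by C3 in the second minimum. The drawing makes C4 and C3 of molecule A equivalent: the two ends differ only in how the rest is folded. C2-N1 of molecule A goes from 1.36 Å in the first minimum to 1.44 Å in the transition structure and to 1.37 Å in the second minimum. Counting starts at the first minimum, with gas-phase electronic energy. The turn takes a climb of 16.3 kcal/mol to the saddle point for molecule A. A single starting conformer stands behind each barrier. End minus start of molecule A comes to 0.2 kcal/mol, and the two count as level. The potential was fitted to ωB97M-V in def2-TZVPD.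

Now take molecule B. In the first minimum C12 of molecule B stands on the side of O9, and in the second minimum C10 does. C12 and C10 of molecule B are alike in the drawing, so any gap between the ends comes from the shape of the rest. The torsion angle O9-C11-N7-C12 of molecule B moves from about 5° through 69° at the saddle to about 170°. At the transition state the torsion O9-C11-N7-C10 of molecule B comes to -61°; it is about 180° in the first minimum and about 0° in the second minimum. At the transition state C12 and C10 of molecule B straddle the carbonyl plane and lean toward O9. C11-N7 of molecule B goes from 1.34 Å in the first minimum to 1.41 Å in the transition state and to 1.34 Å in the second minimum. In the first minimum the sum of the three bond angles at N7 of molecule B is 360°, at the saddle point about 340°, in the second minimum 359°. C11-C8 of molecule B is 1.53 Å in the first minimum, 1.55 Å at the transition state and 1.53 Å in the second minimum. At the transition state C11-O9 of molecule B comes to 1.20 Å; it is 1.22 Å in the first minimum and 1.22 Å in the second minimum. The group joined through C8-C11 of molecule B turns as well, and in the first minimum the tilt about C8-C11, counted from flat, of molecule B is about 65°, at the saddle point about 0°, in the second minimum about 55°. Its motion crosses a saddle point 23.6 kcal/mol above the start for molecule B and leaves a return barrier of molecule B of 19.3 kcal/mol. The step of molecule B ends 4.3 kcal/mol above its start. A single way over the top was found for each molecule, and more may exist.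

Now place the axes side by side. Molecule A passes over a barrier 7.3 kcal/mol lower than that of molecule B. The drawings set an alkene neighbour at C2 against a carbonyl neighbour at C11, with different groups beyond each. These are different molecules, so a gap in barrier need not come from the axis alone.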